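Which bonds change in this step, in what sequence, and how high is the climb?

Start with what stands on the reacting atoms. In `CC(=O)C[S:7]CC(C)=O` S7 is bonded to two identical chains, and each chain is a methylene group carrying a ketone carbonyl. In `FC(F)(F)[C:9](=[O:5])[O:2][OH:4]` O4 carries H4 and is bonded to O2; O2 sits on the carbonyl carbon C9, and C9 also bears the doubly bonded O5 and the trifluoromethyl group. The step as drawn is `CC(=O)C[S:7]CC(C)=O.FC(F)(F)[C:9](=[O:5])[O:2][OH:4]>>CC(=O)C[S:7](CC(C)=O)=[O:4].FC(F)(F)[C:9]([OH:5])=[O:2]`. Reading the two sides, S7-O4 forms and H4-O5 forms, while O4-H4 breaks and O4-O2 breaks. In the drawing, O2-C9 rises to a double bond and C9-O5 drops to a single bond.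

The step drawn here, read from left to right, is an oxidation of a sulfide or thiophene at sulfur by a peracid. The barrier is computed for the neutral sulfide and the neutral peracid in the gas phase, so it gives no rate, and this step alone does not show how a sulfide compares with its sulfoxide.

The forecaster reasoned that the trifluoromethyl group would make O2 an excellent leaving group. It reasoned that the two ketone carbonyls would draw density from S7, and it thought these two effects would partly offset in the barrier. The forecaster assumed that H4 would stay on O4 until O4 had become a sulfoxide-type oxygen and O2 had acquired negative charge. On that reasoning S7-O4 should change before O4-H4. The transition state should be central, with the S7-O4 distance shortened and the peroxide bond stretched but unbroken. The oxygen transfer should be complete before the proton shifts, and that would make a path in two stages.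

Now the calculation. Unless something else is named, barriers are counted from the complex of the two partners and given in electronic energy, in the gas phase, at B3LYP-D3(BJ)/def2-SVP. Bond orders are Wiberg bond orders in the IAO basis.

Where does the transition state lie? The transition state lies at 20% of the stretch of the path in which the bonds change. Look at S7-O4 and O4-O2: once 20% of the stretch of the path in which the bonds change lies behind, the electronic energy at B3LYP-D3(BJ)/def2-SVP in the gas phase has come to 9.1 kcal/mol above the complex of the two partners; S7-O4 measures 2.32 Å (bond order 0.33), H4-O5 measures 1.85 Å (0.08), O4-H4 measures 0.99 Å (0.77), O4-O2 measures 1.71 Å (0.62). The blind forecast that the transition state would be central does not hold: early or late is judged here by the bond orders: on average the four forming and breaking bonds have come 17% of their way at the transition state (early under 40%, late over 60%), which makes it early; the place on the way, in per cent of the stretch, is a second measure.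

How high is the climb? The step has a barrier that comes to 14.9 kcal/mol in electronic energy above the complex of the two partners at ωB97M-V/def2-TZVP//B3LYP-D3(BJ)/def2-SVP in the gas phase. The path's own energies give a barrier that comes to 9.1 kcal/mol in electronic energy above the complex of the two partners at B3LYP-D3(BJ)/def2-SVP in the gas phase. The blind forecast of 13.0 kcal/mol for the barrier in electronic energy above the complex of the two partners at B3LYP-D3(BJ)/def2-SVP in the gas phase was 3.9 kcal/mol too high.

Do the bonds change together or one after the other? Along the path O4-O2 changes before O4-H4, and along the path H4-O5 and O4-H4 change together. Along the path H4-O5 lags behind S7-O4. As for S7-O4 and O4-H4, the blind forecast that S7-O4 would change before O4-H4 along the path holds: along the path S7-O4 changes before O4-H4. On the oxygen transfer, O4-O2 reaches half of its change at 31% of the stretch of the path in which the bonds change, and S7-O4 reaches half of its change at 43% of that stretch. At H4, H4-O5 reaches half of its change at 90% of that stretch, and O4-H4 reaches half of its change at 93% of that stretch. Then the shape of the path: the blind forecast that the path would run in two stages does not hold: the path has a single stage.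

Now turn to O4-O2 and H4-O5: once 48% of the stretch of the path in which the bonds change lies behind, the electronic energy at B3LYP-D3(BJ)/def2-SVP in the gas phase has come to 5.1 kcal/mol above the complex of the two partners; S7-O4 measures 2.00 Å (bond order 0.65), H4-O5 measures 1.80 Å (0.12), O4-H4 measures 1.01 Å (0.74), O4-O2 measures 2.01 Å (0.30). The path goes on beyond the point at 48% of that stretch: the energy there is still 52.3 kcal/mol above the minimum at the product end of the path. The step as a whole has a reaction energy that comes to -47.2 kcal/mol in electronic energy between the minima at the two ends of the path at B3LYP-D3(BJ)/def2-SVP in the gas phase. Oxidised sulfur needs a larger basis than def2-SVP. For steps of this kind the more reliable ωB97M-V/def2-TZVP puts the reaction energy about 10 kcal/mol lower than B3LYP-D3(BJ)/def2-SVP does, which would make it about -57 kcal/mol for this step.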